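Notes to self on the addition of a hydroxylamine to a nitrile, forecast first and calculation afterwards.

On seeing the structures, the forecaster thought of an addition across the triple bond in which the nitrogen attack and the proton delivery would happen in the same step. The forecaster reasoned that the oxygen sits directly on the attacking nitrogen, so the reacting atoms could close a cyclic arrangement that should let the proton travel while the carbon-nitrogen bond is made. The forecaster judged the electronics to be unfavourable. It reasoned that the nitrile carbon, with only an ethyl group on it, should be a weak electrophile. The forecaster argued that the oxygen on the attacking nitrogen would pull down its nucleophilicity. The forecaster thought the heavier point was the product, with a positive nitrogen next to a negative oxygen and nothing around that could soften the separated charges. From that the forecaster inferred that the reaction should cost energy and that the transition state should therefore come late. For the geometry, the forecaster expected the new carbon-nitrogen contact to be stretched somewhat beyond a normal single bond. It expected the new N-H contact to be close to a normal bond of its kind but still elongated. The barrier was expected to be high, since the forecaster thought an uncatalysed addition of this kind would be made harder by the charge separation.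

Now what the drawn structures fix, so I keep the labels straight. The whole step is `CC[C:3]#[N:7].CC(C)[NH:2][OH:6]>>CC/[C:3](=[N:7]/[H])[N@H+:2](C(C)C)[O-:6]`. For the names, partner A is `CC(C)[NH:2][OH:6]`, which bears N2, O6 and H6, and partner B is `CC[C:3]#[N:7]`, which bears C3 and N7. N2 carries the isopropyl group, one hydrogen and O6. C3 carries the ethyl group. N2-C3 forms, H6-N7 forms, and O6-H6 breaks. In the product N2 has four substituents and a formal positive charge, and O6 is left with a formal negative charge.

The geometry of the saddle point comes next, bond by bond. For the carbon-nitrogen contact the optimised structure has an N2-C3 distance of 1.83 Å at the transition state, and the same bond ends as an N2-C3 distance of 1.56 Å at the product end of the path. The blind forecast of 1.70 Å for N2-C3 at the transition state is 0.13 Å shorter than the calculated value and counts as a hit. The proton is the other thing to locate. On the nitrile side the calculation finds an H6-N7 distance of 1.25 Å, against an H6-N7 distance of 1.05 Å at the product end of the path. As for that N-H contact, the blind forecast of 1.30 Å for H6-N7 at the transition state is 0.05 Å longer than the calculated value and counts as a hit. On the oxygen side H6 starts from an O6-H6 distance of 0.98 Å at the reactant end of the path and has reached an O6-H6 distance of 1.28 Å at the transition state.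

Lengths alone leave open how far each bond has come, and that needs bond orders. A note on definitions: bond orders are Wiberg bond orders in the IAO basis and charges are IAO charges. In these terms, the bond order of N2-C3 at the transition state, 0.51, and that of H6-N7, 0.49, are about the same. The bond being given up still has an O6-H6 bond order of 0.39 at the transition state, and the nitrile bond shows a C3-N7 bond order of 2.29. Expressed as progress, N2-C3 stands at 63% of its change in bond order, and H6-N7 stands at 58% of its change in bond order. For the proton hand-over, along the path H6-N7 and O6-H6 change together. Over the whole set, the three forming and breaking bonds have made 60% of their change in bond order on average at the transition state, with a synchronicity of 0.97 at the transition state. On the position of the saddle point along the path: the blind forecast that the transition state would be late does not hold: the transition state is central.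

What remains is the height. Convention for my own later reading: unless something else is named, an energy here is an electronic energy at B3LYP-D3(BJ)/def2-SVP in the gas phase, and a barrier is counted from the separated molecules. The climb to the saddle point comes out as a barrier of 9.0 kcal/mol in electronic energy above the separated molecules at B3LYP-D3(BJ)/def2-SVP in the gas phase. The blind forecast of 40.0 kcal/mol for the barrier in electronic energy above the separated molecules at B3LYP-D3(BJ)/def2-SVP in the gas phase lies 31.0 kcal/mol over the calculated value. B3LYP-D3(BJ)/def2-SVP puts this step's barrier too low: on the same geometries ωB97M-V/def2-TZVP gives 17.1 kcal/mol.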